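`C/[CH:7]=[CH:9]/[CH:4]=[CH:1]/C#N.C[CH:2]=[O:5]`

What does exchanging the methyl group on C2 of the aldehyde for a trifluoromethyl group do to the barrier of its cycloaddition with a diene, and what does it do to the transition state?

The diene `C/[CH:7]=[CH:9]/[CH:4]=[CH:1]/C#N` carries a cyano group on C1 and a methyl group on C7. The aldehyde is `C[CH:2]=[O:5]` in the methyl member and `[O:5]=[CH:2]C(F)(F)F` in the trifluoromethyl member, with C2 as its carbonyl carbon and O5 as its carbonyl oxygen. The step in the methyl member is `C/[CH:7]=[CH:9]/[CH:4]=[CH:1]/C#N.C[CH:2]=[O:5]>>C[C@@H:7]1[CH:9]=[CH:4][C@H:1](C#N)[C@H:2](C)[O:5]1`. Two bonds form, C1-C2 and C7-O5. C4-C9 rises to a double bond, while C1-C4, C9-C7 and C2-O5 each drop to a single bond. The reacting atoms form a ring of six atoms at an endo transition state in both members. The varied group sits directly on C2, an atom that gains a bond.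

From the structures one would expect the trifluoromethyl group to pull electron density from C2 through the sigma framework. That pull should lower the carbonyl acceptor orbital and make C2 more electrophilic. The forecaster reasoned that the methyl group would do the opposite. A sharper C2 should stabilise the transition state. The forecaster expected the lower barrier for the trifluoromethyl member. It guessed a figure for the gap as well.

The level is ωB97M-V/def2-TZVP//B3LYP-D3(BJ)/def2-SVP in the gas phase and the energies are given in electronic energy, unless something else is named; a barrier is counted from the separated molecules. The blind forecast that the trifluoromethyl member would have the lower barrier holds: the barrier in electronic energy above the separated molecules at ωB97M-V/def2-TZVP//B3LYP-D3(BJ)/def2-SVP in the gas phase for the methyl member, 23.0 kcal/mol, is higher than that for the trifluoromethyl member, 17.6 kcal/mol. Now the size of the effect. The barrier in electronic energy above the separated molecules at ωB97M-V/def2-TZVP//B3LYP-D3(BJ)/def2-SVP in the gas phase of the trifluoromethyl member lies 5.4 kcal/mol below that of the methyl member. The blind forecast of 5.0 kcal/mol for the gap by which the trifluoromethyl member would lie below the other, both barriers taken in electronic energy above the separated molecules at ωB97M-V/def2-TZVP//B3LYP-D3(BJ)/def2-SVP in the gas phase, came out 0.4 kcal/mol too small, which counts as a hit.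

For the transition states themselves, by bond order is meant the Wiberg bond order in the IAO basis, by charge the IAO charge, at B3LYP-D3(BJ)/def2-SVP. The group sits on C2, and the new bond at that carbon is C1-C2. For that bond and for the charges around the ring, the two members are about the same in the share of its change in bond order that C1-C2 has made, the charge on C1, the charge on C7 and the charge on O5, all at the transition state. The other new bond is C7-O5, and here the two members part: the share of its change in bond order that C7-O5 has made at the transition state of the trifluoromethyl member, 35%, is smaller than that at the transition state of the methyl member, 42%. On the carbon that bears the group, the charge on C2 at the transition state of the methyl member, 0.19 e, is more positive than that at the transition state of the trifluoromethyl member, 0.12 e. As for the place of the saddle point along the path, the transition state is central in both members.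

Where the step ends, the reaction energy in electronic energy between the separate, relaxed molecules of the two sides at ωB97M-V/def2-TZVP//B3LYP-D3(BJ)/def2-SVP in the gas phase for the trifluoromethyl member, -29.5 kcal/mol, is lower than that for the methyl member, -24.6 kcal/mol. One more pair of barriers closes the answer: the barrier in electronic energy above the separated molecules at B3LYP-D3(BJ)/def2-SVP in the gas phase for the trifluoromethyl member, 12.3 kcal/mol, is lower than that for the methyl member, 18.9 kcal/mol.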